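The azide `COC(=O)[N:7]=[N+:4]=[N-:3]` has three nitrogens in a row. N7 bears a methoxycarbonyl group, N4 stands in the middle with a formal positive charge, and N3 at the other end bears no substituent and has a formal negative charge. The alkene `COC(=O)C[C:1](C)=[CH2:2]` also has two different ends. C2 is a bare methylene end with two hydrogens, while C1 carries a methyl group and a methylene group that leads on to a methyl ester. Each partner has one end with a substituent and one end without, and the two ends of the azide can meet the two ends of the alkene in two ways.

On the substituted carbon at substituted nitrogen path, drawn as `COC(=O)[N:7]=[N+:4]=[N-:3].COC(=O)C[C:1](C)=[CH2:2]>>COC(=O)C[C@:1]1(C)[N:7](C(=O)OC)[N:4]=[N:3][CH2:2]1`, N7-C1 and N3-C2 form. On the substituted carbon at terminal nitrogen path, drawn as `COC(=O)[N:7]=[N+:4]=[N-:3].COC(=O)C[C:1](C)=[CH2:2]>>COC(=O)C[C@@:1]1(C)[N:3]=[N:4][N:7](C(=O)OC)[CH2:2]1`, N7-C2 and N3-C1 form. Each product is a ring of five atoms, made up of C1, C2, N3, N4 and N7. The two rings differ in how these atoms are linked: in `COC(=O)C[C@@:1]1(C)[CH2:2][N:3]=[N:4][N:7]1C(=O)OC` the nitrogen with the methoxycarbonyl group stands on C1, and in `COC(=O)C[C@:1]1(C)[CH2:2][N:7](C(=O)OC)[N:4]=[N:3]1` it stands on C2. On both paths C1-C2 drops to a single bond and N7-N4 drops to a single bond. At each transition state the reacting atoms form a ring of five atoms.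

Two things are open at this point. Which of the two orientations has the lower barrier, and by how much? And what separates the two transition states?

Here the level is ωB97M-V/def2-TZVP//B3LYP-D3(BJ)/def2-SVP in the gas phase, energies are told in electronic energy and a barrier is measured from the separated molecules, save where something else is named. Setting the two paths side by side, going from the substituted carbon at terminal nitrogen path to the substituted carbon at substituted nitrogen path lowers the barrier in electronic energy above the separated molecules at ωB97M-V/def2-TZVP//B3LYP-D3(BJ)/def2-SVP in the gas phase by 2.6 kcal/mol, from 21.6 kcal/mol to 19.0 kcal/mol. With both heights in hand, the substituted carbon at substituted nitrogen path is favoured over the substituted carbon at terminal nitrogen path, of the paths computed.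

The saddle points themselves come next. By bond order is meant the Wiberg bond order in the IAO basis, by charge the IAO charge, at B3LYP-D3(BJ)/def2-SVP. How evenly do the two new bonds grow on each path? The synchronicity at the transition state of the substituted carbon at substituted nitrogen path, 0.81, is smaller than that at the transition state of the substituted carbon at terminal nitrogen path, 0.96. Where on the path do the saddle points lie? The transition state is early in both paths. For the remaining measures of the forming bonds, the two paths are about the same in the mean share of their change in bond order that the two forming bonds have made and the charge on N3, all at the transition state.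

The drawn difference between the paths lies at the alkene: N7 meets C1 on one path and C2 on the other, and N3 takes the remaining carbon. The charges on these atoms are the next thing to read. The calculation shows N7 with a charge of -0.24 e at the transition state of the substituted carbon at substituted nitrogen path, C1 with a charge of 0.11 e and C2 with a charge of -0.29 e. Beside these stand N7 with a charge of -0.22 e at the transition state of the substituted carbon at terminal nitrogen path, C2 with a charge of -0.23 e and C1 with a charge of 0.03 e.

And the two rings once they have closed? The reaction energy in electronic energy between the separate, relaxed molecules of the two sides at ωB97M-V/def2-TZVP//B3LYP-D3(BJ)/def2-SVP in the gas phase on the substituted carbon at terminal nitrogen path, -33.8 kcal/mol, and that on the substituted carbon at substituted nitrogen path, -34.0 kcal/mol, are about the same. How do the two barriers stand at the level that produced the geometries? The barrier in electronic energy above the separated molecules at B3LYP-D3(BJ)/def2-SVP in the gas phase on the substituted carbon at substituted nitrogen path, 10.2 kcal/mol, is lower than that on the substituted carbon at terminal nitrogen path, 14.1 kcal/mol.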